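`c1coc([C:7](/[CH:5]=[CH:9]\[CH:3]=[CH2:2])=[O:4])n1`

Start with the bonds that have to be made and broken, and you find one to make, C2-O4, in this reaction: `c1coc([C:7](/[CH:5]=[CH:9]\[CH:3]=[CH2:2])=[O:4])n1>>c1coc([C:7]2=[CH:5][CH:9]=[CH:3][CH2:2][O:4]2)n1`. The step drawn here, read from left to right, is a 6 pi electrocyclic ring closure.

Read the left-hand structure with me. What is this molecule? It is a ketone: the carbonyl carbon C7 carries the oxygen O4 by a double bond. On one side of C7 stands an oxazole ring, joined through the ring carbon that lies between its oxygen and its nitrogen. On the other side of C7 runs a chain of four carbons, C5, C9, C3 and C2, with one double bond between C5 and C9 and another between C3 and C2. The chain finishes in a methylene end, C2, which bears two hydrogens, while C5, C9 and C3 bear one hydrogen each. The double bond between C9 and C5 is drawn cis, with C7 and C3 on the same side of it. You can therefore read O4 and C2 as the two ends of a six-atom chain: O4, C7, C5, C9, C3, C2.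

Which bonds change? C2-O4 is the new bond, and it closes the chain. Nothing breaks outright, and every other change is one of bond order. C7-O4 drops to a single bond. C9-C5 drops to a single bond, and so does C2-C3. C5-C7 rises to a double bond, and C3-C9 rises to a double bond. What of the oxazole ring? As drawn, it stays on C7 and takes no part in these changes.

And the product on the right? It holds a new six-membered ring of one oxygen and five carbons, with C2 now a saturated carbon that bears O4 and two hydrogens, and C7 a ring carbon that bears O4 and the oxazole ring.

Counted from the reactant at its lowest located minimum: electronic energies, gas phase, geometries from B3LYP-D3(BJ)/def2-SVP throughout. From B3LYP-D3(BJ)/def2-SVP to B3LYP-D3(BJ)/def2-TZVP this step's barrier goes from 21.8 kcal/mol to 22.1 kcal/mol: by +0.3 kcal/mol. In its class, 171 steps computed alike, the same change comes to +0.6 kcal/mol in the median and to between +0.1 kcal/mol and +1.0 kcal/mol in eight of ten: this step lies inside that span. What to allow for on a next step of this class computed alike: 0.5 kcal/mol around the barrier at B3LYP-D3(BJ)/def2-SVP with the class's median added, as in eight of ten or more of these steps. Tried on this step: 22.4 kcal/mol expected, 22.1 kcal/mol found at B3LYP-D3(BJ)/def2-TZVP: off by 0.3 kcal/mol, inside the allowance.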